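Look at the drawing with me, and begin with the groups that sit on the reacting atoms: `Clc1cccc([C:9]#[N+:5][O-:7])c1.COC(=O)[C:1]#[C:6]C(F)(F)F>>COC(=O)[c:1]1[c:9](-c2cccc(Cl)c2)[n:5][o:7][c:6]1C(F)(F)F`.

As drawn, from left to right, this step is a 1,3-dipolar cycloaddition of a nitrile oxide to an alkyne.

What do you find on the left? In the molecule `[O-:7][N+:5]#[C:9]c1cccc(Cl)c1`, C9 bears a phenyl ring, and that ring carries a chlorine meta to C9. C9 is joined by a triple bond to N5, which has a formal positive charge. N5 is bonded in turn to O7, which has a formal negative charge.

And the other molecule? In `COC(=O)[C:1]#[C:6]C(F)(F)F`, C1 and C6 are joined by a triple bond. C1 bears a methyl ester group, and C6 bears a trifluoromethyl group.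

What stands on the right? You now have one molecule, `COC(=O)c1c(-c2cccc(Cl)c2)noc1C(F)(F)F`, with no formal charges. It contains a five-membered ring of three carbons, one nitrogen and one oxygen.

Which bonds are new? Two bonds form, C9-C1 and O7-C6. Read those labels with care: the carbon with the chlorophenyl ring bonds to the carbon with the ester group, and the oxygen bonds to the carbon with the trifluoromethyl group.

Which bonds are gone? The drawing shows no link between two atoms lost outright, but you do lose both triple bonds. C9-N5 is drawn as a double bond on the product side, and C1-C6 is drawn as a double bond there as well.

Electronic energies in the gas phase are used throughout; only the level of the energy changes: the geometries are those of B3LYP-D3(BJ)/def2-SVP; a reaction energy is the difference between the separate, relaxed molecules of the two sides.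

This step's reaction energy is -82.8 kcal/mol at M06-2X/def2-TZVP and -87.8 kcal/mol at ωB97M-V/def2-TZVP, a shift of -5.0 kcal/mol.

Within the class, over 231 counted steps, the median shift is -4.8 kcal/mol and eight of ten fall between -5.4 kcal/mol and -3.9 kcal/mol; among those counted, this step lies inside that span.

On a further step of the class, take 4.8 kcal/mol off its reaction energy at M06-2X/def2-TZVP to estimate the one at ωB97M-V/def2-TZVP, allowing 0.9 kcal/mol, that span's farthest reach from its median; the margin is on the shift between the two levels alone, not on how accurate either level is.

On this step: -82.8 kcal/mol less 4.8 kcal/mol gives -87.6 kcal/mol; the value computed at ωB97M-V/def2-TZVP is -87.8 kcal/mol; 0.2 kcal/mol apart, inside the margin.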